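`C[B:1](c1ccc(C#N)cc1)[CH2:5][C:9]#[N:2]`

B1-N2 has to form. B1-C5 has to break. I write the step down before I do anything else: `C[B:1](c1ccc(C#N)cc1)[CH2:5][C:9]#[N:2]>>C[B:1](c1ccc(C#N)cc1)[N:2]=[C:9]=[CH2:5]`. The step drawn here, read from left to right, is a 1,3 shift of boron from carbon to nitrogen in alpha-boryl nitriles.

I read the left side. B1 carries a methyl group, an aryl ring with a cyano group at the para position, and the methylene carbon C5. C5 is joined to C9, and C9 is joined to N2 by a triple bond. On the right, B1 is bonded to N2. N2, C9 and C5 now make a chain of two double bonds with a methylene end. So boron moves from one end of that chain to the other. C5-C9 is drawn single on the left and double on the right. C9-N2 is drawn triple on the left and double on the right. The cyano group on the ring stands unchanged on both sides.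

Now I put down what is open. How high is the barrier of this step? How far does that number differ from level to level? What does the reaction energy come to at each level?

I fix the structures next. The saddle point and the minima on both sides were optimised at B3LYP-D3(BJ)/def2-SVP. Every other level I use is a single point on those same structures. The setting, unless another is named: electronic energy, B3LYP-D3(BJ)/def2-SVP, the gas phase, with a barrier measured from the reactant at its lowest located minimum.

I take the shifts before the barriers themselves. I go through the levels name by name, and I keep to that order. I begin with B3LYP/6-31G(d). With B3LYP-D3(BJ)/def2-SVP as the reference, B3LYP/6-31G(d)//B3LYP-D3(BJ)/def2-SVP gives a barrier, counted from the reactant at its lowest located minimum, that is 1.3 kcal/mol higher, in electronic energy in the gas phase. I move on to B3LYP-D3(BJ)/def2-TZVP. With B3LYP-D3(BJ)/def2-SVP as the reference, B3LYP-D3(BJ)/def2-TZVP//B3LYP-D3(BJ)/def2-SVP gives a barrier, counted from the reactant at its lowest located minimum, that is 1.7 kcal/mol higher, in electronic energy in the gas phase. Now I change the name of the method to M06-2X/6-311+G(d,p). With B3LYP-D3(BJ)/def2-SVP as the reference, M06-2X/6-311+G(d,p)//B3LYP-D3(BJ)/def2-SVP gives a barrier, counted from the reactant at its lowest located minimum, that is 1.3 kcal/mol lower, in electronic energy in the gas phase. Then comes PBE0-D3(BJ)/def2-SVP. With B3LYP-D3(BJ)/def2-SVP as the reference, PBE0-D3(BJ)/def2-SVP//B3LYP-D3(BJ)/def2-SVP gives a barrier, counted from the reactant at its lowest located minimum, that is 3.5 kcal/mol lower, in electronic energy in the gas phase. I finish the shifts with PBE0-D3(BJ)/def2-TZVP. With B3LYP-D3(BJ)/def2-SVP as the reference, PBE0-D3(BJ)/def2-TZVP//B3LYP-D3(BJ)/def2-SVP gives a barrier, counted from the reactant at its lowest located minimum, that is 2.6 kcal/mol lower, in electronic energy in the gas phase.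

I turn from the shifts to the barriers, with the reference at the head of the list. One set of structures, the saddle point and the minima on both sides as optimised at B3LYP-D3(BJ)/def2-SVP, gives a barrier in electronic energy above the reactant at its lowest located minimum in the gas phase of 26.0 kcal/mol at B3LYP-D3(BJ)/def2-SVP, 27.3 kcal/mol at B3LYP/6-31G(d), 27.7 kcal/mol at B3LYP-D3(BJ)/def2-TZVP, 24.7 kcal/mol at M06-2X/6-311+G(d,p), 22.5 kcal/mol at PBE0-D3(BJ)/def2-SVP and 23.4 kcal/mol at PBE0-D3(BJ)/def2-TZVP.

The reaction energy is the remaining question, and I keep the same order. The calculation puts the step at a -8.6 kcal/mol reaction energy at B3LYP-D3(BJ)/def2-SVP in the gas phase, in electronic energy, between the reactant and the product, each at its lowest located minimum. For the next entry I write down a -6.4 kcal/mol reaction energy at B3LYP/6-31G(d)//B3LYP-D3(BJ)/def2-SVP in the gas phase, in electronic energy, between the reactant and the product, each at its lowest located minimum. Then I note a -6.1 kcal/mol reaction energy at B3LYP-D3(BJ)/def2-TZVP//B3LYP-D3(BJ)/def2-SVP in the gas phase, in electronic energy, between the reactant and the product, each at its lowest located minimum. My list goes on with a -2.1 kcal/mol reaction energy at M06-2X/6-311+G(d,p)//B3LYP-D3(BJ)/def2-SVP in the gas phase, in electronic energy, between the reactant and the product, each at its lowest located minimum. After that I have a -7.9 kcal/mol reaction energy at PBE0-D3(BJ)/def2-SVP//B3LYP-D3(BJ)/def2-SVP in the gas phase, in electronic energy, between the reactant and the product, each at its lowest located minimum. My list ends with a -5.5 kcal/mol reaction energy at PBE0-D3(BJ)/def2-TZVP//B3LYP-D3(BJ)/def2-SVP in the gas phase, in electronic energy, between the reactant and the product, each at its lowest located minimum.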